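`FC(F)[C@H:2]1[CH:4]=[CH:9][O:3]1`

Which bonds at C2, O3, C4 and C9 have to be made and broken in `FC(F)[C@H:2]1[CH:4]=[CH:9][O:3]1>>FC(F)/[CH:2]=[CH:4]/[CH:9]=[O:3]`?

As drawn, from left to right, this step is a four-electron ring opening of a 2H-oxete.

Let us take the bonds at those four atoms one at a time. O3-C2 breaks, and it is the one bond that is lost outright. No bond forms between atoms that were apart: C2 is already bonded to C4 on the left of the arrow, C4 to C9, and C9 to O3. What is made here is bond order. O3-C9 rises to a double bond, C4-C2 rises to a double bond, and C9-C4 drops to a single bond.

Now look at where these bonds sit in the reactant. Its four-membered ring runs from C2 through C4, C9 and O3 and back to C2, with one oxygen and three carbons. All four ring bonds take part. C4 and C9 share the ring's double bond, and each of them bears one hydrogen. O3 has two neighbours, C9 and C2, and bears nothing else. C2 is the saturated ring atom and the stereocentre as drawn: it bears one hydrogen and the difluoromethyl group. That group stands outside the ring, on a carbon with two fluorines and a hydrogen, and none of its own bonds changes.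

The product is an open chain with no ring. O3 is now the terminal oxygen of an aldehyde at C9. C2 keeps its hydrogen and the difluoromethyl group, stands in the new double bond to C4, drawn trans, and is no longer a stereocentre.

B3LYP-D3(BJ)/def2-SVP for energies, geometries and harmonic frequencies alike, an ideal gas at 298.15 K and 1 atm; in this class one molecule passes through the saddle point, and barriers count from the reactant at its lowest located minimum.

Added here are the changes in zero-point energy and thermal enthalpy and the entropy term, which is minus the temperature times the change in entropy.

28.0 kcal/mol in electronic energy, 25.7 kcal/mol in free energy: a correction of -2.3 kcal/mol.

One molecule keeps its translation and nearly all its rotation: the entropy term alone comes to -0.6 kcal/mol.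

Four in five of 212 counted reactions of the class show a correction from -2.6 kcal/mol to -1.0 kcal/mol, median -1.9 kcal/mol; here it lies inside that range.

What to try on a further reaction of the class: take off 1.9 kcal/mol, allow a margin of 0.9 kcal/mol; at least four cases in five stayed inside that.

For this reaction the median correction gives 26.1 kcal/mol, the computed barrier 25.7 kcal/mol: a gap of 0.4 kcal/mol, inside the margin.

How often such an estimate holds was counted on some computed cases of the class; for further cases it may hold less often.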